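In `C[Si](C)(C)[c:1]1c(=O)o[cH:8][cH:5][cH:2]1.[CH:4]#[CH:9]>>C[Si](C)(C)[C@:1]12C(=O)O[C@H:8]([CH:5]=[CH:2]1)[CH:9]=[CH:4]2`, a trimethylsilyl group sits on C1, and C1 has the carbonyl carbon of the ring on one side and C2 on the other. As drawn, from left to right, this step is a Diels-Alder reaction of a 2-pyrone with an alkyne. The six-membered ring of the pyrone runs from C1 through the carbonyl carbon, the ring oxygen, C8, C5 and C2 back to C1. C1 carries no hydrogen. C8, the other reacting atom of the ring, carries one hydrogen and is bonded directly to the ring oxygen. C2 and C5 each carry one hydrogen and take up no new partner. C1 and C8 stand opposite each other in the ring, with C2 and C5 between them on one side and the carbonyl carbon and the ring oxygen on the other. The alkyne is acetylene itself: C4 and C9 each bear one hydrogen, and neither end has a substituent. Two bonds form. C1-C4 joins the silylated ring carbon to one alkyne carbon, and C8-C9 joins the ring carbon beside the oxygen to the other. C4-C9 drops to a double bond. Within the former pyrone ring, C1-C2 drops to a single bond, C5-C8 drops to a single bond, and C2-C5 rises to a double bond. New in the product is a bicyclic frame: a six-membered carbon ring of C1, C2, C5, C8, C9 and C4, bridged across C1 and C8 by the carbonyl carbon and the ring oxygen, with C1 now a quaternary carbon bearing the trimethylsilyl group and C8 still bearing its hydrogen. Barriers from the separated molecules, in electronic energy, in the gas phase, on geometries optimised at B3LYP-D3(BJ)/def2-SVP. 23.9 kcal/mol at M06-2X/def2-TZVP, 23.7 kcal/mol at ωB97M-V/def2-TZVP: this step's barrier moves by -0.2 kcal/mol between the two. In its class, 30 steps computed alike, the same change comes to -0.6 kcal/mol in the median and to between -1.0 kcal/mol and -0.2 kcal/mol in eight of ten: this step lies at the upper edge of that span. The barrier at M06-2X/def2-TZVP with the class's median added came within 0.4 kcal/mol of the barrier at ωB97M-V/def2-TZVP in eight of ten or more of these steps: allow for as much on a next step of the class. On this step itself 23.9 kcal/mol with the median added gives 23.3 kcal/mol, 0.4 kcal/mol from the 23.7 kcal/mol at ωB97M-V/def2-TZVP: within that allowance; with nothing added the two barriers lie 0.2 kcal/mol apart; this step is itself among the 30 steps counted.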